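Which bonds form and which break in the first reaction, `N[C:7]1([C:11]2(O)C[CH:1]2[CH3:4])C[NH:9]1>>N/[C:7](C[NH2:9])=[C:11](\O)C[CH:1]=[CH2:4]`? N9-H4 forms. C4-H4, C1-C11 and N9-C7 break. C1-C4 and C11-C7 each rise to a double bond. We count one bond formed and three broken, with two others changing their order.

Now the second reaction, `NC(N)[C:10]12[O:3]C[CH:12]1[O:5]2>>NC(N)[C:10](=[O:5])[CH:12]1C[O:3]1`. C12-O3 forms. C12-O5 and C10-O3 break. C10-O5 rises to a double bond. Here we count one bond formed and two broken, with one other changing its order.

Let us go back and read the first reactant atom by atom, `N[C:7]1([C:11]2(O)C[CH:1]2[CH3:4])C[NH:9]1`. It holds two three-membered rings, and a single bond between C7 and C11 links them. One ring is an aziridine, made of C7, N9 and an unlabelled methylene carbon. The other is a cyclopropane, made of C11, C1 and a second unlabelled methylene carbon. C7 also carries an amino group, and C11 also carries a hydroxyl group, so these two neighbouring ring carbons each bear a heteroatom outside their ring. N9 has one hydrogen of its own. C1 carries one hydrogen and a methyl group, whose carbon is C4, and H4 is one of the three hydrogens on C4.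

Now we trace H4. It starts on C4 and ends on N9, and the reacting atoms form a ring of six atoms at the transition state: H4, C4, C1, C11, C7 and N9. Walking round that ring, the changes alternate: C4-H4 breaks, C1-C4 rises to a double bond, C1-C11 breaks, C11-C7 rises to a double bond, N9-C7 breaks and N9-H4 forms. Both three-membered rings open in this one step.

What stands at the end, `N/[C:7](C[NH2:9])=[C:11](\O)C[CH:1]=[CH2:4]`, is an open chain with no ring left. C7 and C11 now share a double bond, with the amino group still on C7 and the hydroxyl group still on C11. C7 also holds a methylene carbon that leads on to N9, which is now a primary amino group with two hydrogens, the former H4 among them. C11 also holds a methylene carbon that leads on to C1, and C1 and C4 share a terminal double bond, an allyl group in all. Where the reactant had two rings and no double bond, the product has two double bonds and no ring.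

The second reactant, `NC(N)[C:10]12[O:3]C[CH:12]1[O:5]2`, is bicyclic. C10 and C12 are bonded to each other, and both rings share that bond. O5 bridges C10 and C12, and the three atoms make up an epoxide. O3 sits on C10 and reaches C12 through an unlabelled methylene carbon, and these four atoms make up a four-membered ring, an oxetane. C10 carries two ring oxygens, O3 and O5, and one substituent outside the rings: a carbon that bears two amino groups and one hydrogen. C12 carries one hydrogen.

The reacting atoms form a ring of four atoms at the transition state: C10, O3, C12 and O5. Walking round it, C10-O3 breaks, C12-O3 forms, C12-O5 breaks and C10-O5 rises to a double bond. O3 has moved from C10 over to C12, and O5 now stays on C10 alone.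

At the end, `NC(N)[C:10](=[O:5])[CH:12]1C[O:3]1`, C10 is a ketone carbon, double-bonded to O5, with the diamino carbon and C12 as its two neighbours. C12 now sits in a three-membered ring with O3 and the methylene carbon, which is again an epoxide, though a new one: its oxygen is O3 where the old one had O5. The oxetane has gone, and the two rings of the reactant have become one.

Put the two drawings next to each other. Each begins as one molecule built on small rings, and each ends as one molecule holding a double bond that its reactant lacked; nothing is lost from either. In much else they part. The first reaction leaves no ring at all, the second keeps one. The first reaction has nitrogen in a ring that opens, while the amino groups of the second reaction stand on a carbon outside the ring of reacting atoms. The first reaction carries a hydrogen from one heavy atom to another, and the second reaction carries an oxygen from one carbon to its neighbour.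

Read across both drawings, one or more of the bonds that form or break in the first reaction end at a hydrogen atom, in the second reaction none does; both start from one molecule and end as one; the two are paired because their electronic barriers lie within 5.0 kcal/mol, their heavy atoms within three, they share no molecule and are not of one class.

Each barrier is counted from the minimum at the reactant end of the path; all stand at ωB97M-V/def2-TZVP on geometries from B3LYP-D3(BJ)/def2-SVP in the gas phase. A frequency calculation at B3LYP-D3(BJ)/def2-SVP gives the zero-point and thermal terms; the temperature is 298.15 K.

For the first reaction, in kcal/mol: 50.4 in electronic energy, 45.9 with zero-point energy, 45.9 as an enthalpy, 46.1 as a free energy (harmonic, 1 atm), 46.0 as a free energy (low modes after Grimme, 1 M).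

The second reaction's barrier in kcal/mol: electronic energy 50.6; with zero-point energy 47.9; enthalpy 48.3; free energy (harmonic, 1 atm) 47.4; free energy (low modes after Grimme, 1 M) 47.6.

Each drawing has a single molecule on its left-hand side. A move of the standard state from 1 atm to 1 M changes neither free-energy barrier: one species goes in and one saddle point comes out in each reaction. Apart from the standard state, the last step moves the first reaction's barrier by -0.1 and the second's by +0.2 kcal/mol: the low modes' treatment after Grimme.

The two barriers, within 1.0 kcal/mol of each other in electronic energy, lie 1.6 kcal/mol apart in free energy (low modes after Grimme, 1 M), the second reaction's the higher. Zero-point energy changes the first reaction's barrier less the second's by -1.8, the step to enthalpy by -0.4, the step to free energy by +1.1 and the last step by -0.3 kcal/mol: -1.4 kcal/mol in all, from -0.2 kcal/mol in electronic energy to -1.6 kcal/mol in free energy (low modes after Grimme, 1 M); a plus raises the first reaction's barrier against the second's. No other step moves the gap as far as zero-point energy does; in 74 of every 100 pairs of this kind (a hydrogen at the changing bonds in one reaction alone; both from one molecule to one) drawn as this one is, computed alike, in which one step leads at all, the same step leads; the parts of zero-point energy and of the step to free energy have opposite signs. With zero-point energy the first reaction's barrier changes by -4.5 and the second reaction's by -2.7 kcal/mol: the lower step, by 1.8 kcal/mol, is the first reaction's.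

C4-H4 sits on the methyl group that C1 carries, outside the cyclopropane ring. The first reaction has twelve modes above 2,500 cm-1 in the reactant and eleven at the saddle point; the second has eight and eight; in both the first count equals the number of bonds to hydrogen atoms; the first reaction has one such mode fewer at its saddle point and one bond to hydrogen that breaks, C4-H4; the second reaction has none fewer and none that breaks. Sorted into stretches of bonds to hydrogen and everything else, the first reaction's zero-point step has -4.8 from the modes above 2,500 cm-1 and +0.3 kcal/mol from all other modes together, the second's -0.5 and -2.2 kcal/mol: the part of the modes above 2,500 cm-1 is the lower in the first reaction, by 4.3 kcal/mol. Turning to our own pair of drawings, the zero-point step is the lower where a hydrogen is among the atoms whose bonds form or break, as in 79 of 100 pairs of this kind; here every pair of the kind is counted, whichever step leads, and only the two zero-point steps are compared. In the first reaction one stretch of a bond to hydrogen, a mode above 2,500 cm-1, is there in the reactant and not at the saddle point: that of the bond that breaks; its zero-point energy comes off the barrier; the modes above 2,500 cm-1 put 4.3 kcal/mol between the two zero-point steps, and all other modes together take back 2.5 kcal/mol of it.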